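Exam question: trace the reaction `CC(=O)[CH:1]=[N+:6]=[N-:9].CCO[CH:5]=[C:8](C)C>>CCO[C@H:5]1[C@H:1](C(C)=O)[N:6]=[N:9][C:8]1(C)C` along its path, and state where the transition state lies and how high its barrier is.

The reacting atoms form a ring of five atoms: C1, N6, N9, C8 and C5. In the first partner, C1 carries one hydrogen and the acetyl group and is doubly bonded to N6. N6 bears the positive formal charge, and N9, at the end of the chain, bears the negative one. In the second partner, C5 carries one hydrogen and the ethoxy group, C8 carries two methyl groups, and C5-C8 is the double bond. Two bonds form: C1-C5 and N9-C8. C1-N6 drops to a single bond, and C5-C8 drops to a single bond. N6-N9 is drawn double on both sides of the arrow. In the drawn product the ring runs from C1 through N6, N9, C8 and C5 and back to C1. C5 keeps the ethoxy group, C1 keeps the acetyl group, C8 keeps its two methyl groups, and both formal charges are gone.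

The step drawn here, read from left to right, is a 1,3-dipolar cycloaddition of a diazo compound to an alkene. The path has a single stage.

The level is B3LYP-D3(BJ)/def2-SVP in the gas phase, the energies are given in electronic energy and a barrier is counted from the complex of the two partners, unless something else is named. The bond orders are of Wiberg's kind, in the IAO basis.

In the calculation, for the atom pairs C1-C5 and N9-C8, the point at 2% of the stretch of the path in which the bonds change has an electronic energy at B3LYP-D3(BJ)/def2-SVP in the gas phase of 14.4 kcal/mol above the complex of the two partners, with 2.64 Å for C1-C5 (bond order 0.05), 2.50 Å for N9-C8 (0.06).

Where does the transition state lie? The transition state comes at 38% of the stretch of the path in which the bonds change. The transition state is s-trans: the non-reacting carbonyl group on C1 has its oxygen on the side of its bond to C1 away from the double bond C1-N6.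

What lengths do C1-C5 and N9-C8 have at the transition state? The point at 38% of the stretch of the path in which the bonds change has an electronic energy at B3LYP-D3(BJ)/def2-SVP in the gas phase of 24.5 kcal/mol above the complex of the two partners, with 2.29 Å for C1-C5 (bond order 0.32), 2.15 Å for N9-C8 (0.35).

How far have the forming bonds come at the transition state? Early or late is judged here by the bond orders: on average the two forming bonds have come 35% of their way at the transition state (early under 40%, late over 60%), which makes it early; the place on the way, in per cent of the stretch, is a second measure.

How high is the barrier? The calculation gives a barrier of 24.5 kcal/mol at B3LYP-D3(BJ)/def2-SVP in the gas phase, in electronic energy, above the complex of the two partners. Beside it stands a barrier of 27.5 kcal/mol at ωB97M-V/def2-TZVP//B3LYP-D3(BJ)/def2-SVP in the gas phase, in electronic energy, above the complex of the two partners.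

Again, for the atom pairs C1-C5 and N9-C8, the point at 95% of the stretch of the path in which the bonds change has an electronic energy at B3LYP-D3(BJ)/def2-SVP in the gas phase of 7.3 kcal/mol below the complex of the two partners, with 1.67 Å for C1-C5 (bond order 0.89), 1.62 Å for N9-C8 (0.88).

The path goes on beyond the point at 95% of that stretch: the energy there is still 8.3 kcal/mol above the minimum at the product end of the path. The step has a -15.6 kcal/mol reaction energy at B3LYP-D3(BJ)/def2-SVP in the gas phase, in electronic energy, between the minima at the two ends of the path. This step's reaction energy is better taken from ωB97M-V/def2-TZVP, which on the same geometries gives -24.8 kcal/mol.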